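`FC(F)(F)[C:6]#[N+:5][O-:3].C1CC[C:4](=[S:8])CC1`

I start with the bonds. Two have to form: C6-S8 and O3-C4. Nothing is drawn as breaking. Here is the step as drawn: `FC(F)(F)[C:6]#[N+:5][O-:3].C1CC[C:4](=[S:8])CC1>>FC(F)(F)[C:6]1=[N:5][O:3][C:4]2(CCCCC2)[S:8]1`.

On the left, C6 carries the trifluoromethyl group and is triple-bonded to N5. N5 holds the positive formal charge and O3 the negative one. N5 sits between C6 and O3 on both sides. C4 sits in a six-membered carbon ring and is double-bonded to S8. S8 is bound to C4 alone on the left.

On the right, C6-N5 is drawn double. S8-C4 drops to a single bond. O3 now joins N5 to C4, and S8 joins C4 to C6, so a ring closes. That ring has five atoms: C6, N5, O3, C4 and S8. C4 stands in both rings. The trifluoromethyl group stays on C6, and the six-membered ring stays whole. The right side carries no formal charges.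

The step drawn here, read from left to right, is a 1,3-dipolar cycloaddition of a nitrile oxide to a thiocarbonyl group.

Before any number I fix my terms: what follows is electronic energy at B3LYP-D3(BJ)/def2-SVP in the gas phase, with each barrier counted from the complex of the two partners, wherever nothing else is named. The bond orders are of Wiberg's kind, in the IAO basis.

S8 has to reach C6, and O3 has to reach C4. Two distances will tell me the story: C6 to S8 and O3 to C4. Do C6-S8 and O3-C4 change together or one after the other? Along the path C6-S8 changes before O3-C4.

I take that as settled and turn to the top of the climb. Where does the transition state lie? The transition state is reached at 26% of the stretch of the path in which the bonds change. How far have the bond changes come there? Judged by how far the bond changes have come at the transition state, 22% on average (under 40% early, over 60% late), the transition state is early; the per cent of the stretch says where it lies on the way, which is another measure.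

Now I look at C6-S8 and O3-C4 on the path. 25% into the stretch of the path in which the bonds change, the electronic energy at B3LYP-D3(BJ)/def2-SVP in the gas phase stands at 7.6 kcal/mol above the complex of the two partners; C6-S8 is 2.34 Å long (bond order 0.32), O3-C4 is 2.83 Å long (0.11).

How high is the barrier? The calculation finds a barrier of 7.7 kcal/mol above the complex of the two partners, in electronic energy at B3LYP-D3(BJ)/def2-SVP in the gas phase. Beside it stands a barrier of 10.1 kcal/mol above the complex of the two partners, in electronic energy at ωB97M-V/def2-TZVP//B3LYP-D3(BJ)/def2-SVP in the gas phase.

Next I read the same two pairs of atoms again: C6 with S8, O3 with C4. 50% into the stretch of the path in which the bonds change, the electronic energy at B3LYP-D3(BJ)/def2-SVP in the gas phase stands at 0.7 kcal/mol above the complex of the two partners; C6-S8 is 1.98 Å long (bond order 0.76), O3-C4 is 2.52 Å long (0.29).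

At 50% of that stretch the path is not yet at its end: the energy there lies 36.5 kcal/mol above the minimum at the product end of the path. The step has a -35.8 kcal/mol reaction energy between the minima at the two ends of the path, in electronic energy at B3LYP-D3(BJ)/def2-SVP in the gas phase. With the geometries unchanged, a better level, ωB97M-V/def2-TZVP, gives this step a reaction energy of -47.1 kcal/mol.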